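The groups on and next to the reacting atoms can be read straight off the drawing: `CC(=O)[C:9]#[N+:5][O-:1].CC[C:2]#[C:7]C(=O)OC>>CC[c:2]1[c:9](C(C)=O)[n:5][o:1][c:7]1C(=O)OC`. As drawn, from left to right, this step is a 1,3-dipolar cycloaddition of a nitrile oxide to an alkyne.

The nitrile oxide `CC(=O)[C:9]#[N+:5][O-:1]` offers three reacting atoms in a row: C9, N5 and O1. C9 is joined to N5 by a triple bond, and N5 to O1 by a single bond. N5 carries a formal positive charge and O1 a formal negative charge. The other neighbour of C9 is the carbonyl carbon of an acetyl group, which puts a carbonyl directly next to the reacting carbon. The alkyne `CC[C:2]#[C:7]C(=O)OC` offers the two carbons of its triple bond, C2 and C7. C2 bears an ethyl group. C7 bears a methyl ester group, attached through the ester's carbonyl carbon. Each end of this triple bond has one substituent and no hydrogen, and the two ends differ. The acetyl, ethyl and ester groups keep all their own bonds.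

Two bonds form between the molecules. C9-C2 forms, joining the acetyl-bearing carbon to the ethyl-bearing carbon. O1-C7 forms, joining the oxygen to the ester-bearing carbon. In the same step, C9-N5 drops from a triple to a double bond, and C2-C7 drops from a triple to a double bond. N5-O1 is drawn as a single bond on both sides of the arrow. At the saddle point the reacting atoms form a ring of five atoms.

The product `CCc1c(C(C)=O)noc1C(=O)OC` holds a new five-membered ring, in which nitrogen and oxygen are neighbours and the acetyl, ethyl and ester groups stand on three consecutive ring carbons.

On geometries from B3LYP-D3(BJ)/def2-SVP throughout: electronic energies in the gas phase, with barriers from the separated molecules. From B3LYP-D3(BJ)/def2-SVP to ωB97M-V/def2-TZVP this step's barrier goes from 8.1 kcal/mol to 12.9 kcal/mol: by +4.8 kcal/mol. Over 107 steps of the class, computed alike, that change has a median of +4.4 kcal/mol; its middle eight tenths run from +3.4 kcal/mol to +6.1 kcal/mol: this step lies inside that span. The barrier at B3LYP-D3(BJ)/def2-SVP with the class's median added came within 1.7 kcal/mol of the barrier at ωB97M-V/def2-TZVP in eight of ten or more of these steps: allow for as much on a next step of the class. Held against this step: the sum, 12.5 kcal/mol, lies 0.4 kcal/mol from the barrier at ωB97M-V/def2-TZVP, 12.9 kcal/mol: inside the allowance.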